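`CC/[CH:9]=[N+:1](/C)[O-:4].COC(=O)[CH:3]=[CH2:2]`

You ask: what does changing the group on C3 do to this nitrone cycloaddition?

Start with the drawing: `CC/[CH:9]=[N+:1](/C)[O-:4].COC(=O)[CH:3]=[CH2:2]>>CC[C@@H:9]1[N:1](C)[O:4][C@H:3](C(=O)OC)[CH2:2]1`. In the nitrone, C9 carries an ethyl group and a hydrogen, N1 carries a methyl group, and O4 sits on N1. On the alkene, C2 is a bare methylene end, and C3 bears the group that varies. That group is methoxycarbonyl in this drawing and methoxymethyl in the other partner, `[CH2:2]=[CH:3]COC`. Two bonds form, C9-C2 and O4-C3, and a five-membered ring closes. The varied group therefore sits directly on an atom that gains a bond.

The forecaster reasoned that an ester conjugated with the alkene would lower the alkene's empty orbital. It reasoned that this electronic match with the nitrone would pull the barrier down. The forecaster pictured the methoxymethyl group as an ordinary alkyl substituent that would not conjugate with the alkene. The forecaster concluded that the methoxycarbonyl member would have the lower barrier, and it guessed how wide the gap would be.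

What follows is electronic energy at ωB97M-V/def2-TZVP on geometries from B3LYP-D3(BJ)/def2-SVP in the gas phase, with each barrier counted from the separated molecules, wherever nothing else is named. The blind forecast that the methoxycarbonyl member would have the lower barrier holds: the barrier in electronic energy above the separated molecules at ωB97M-V/def2-TZVP//B3LYP-D3(BJ)/def2-SVP in the gas phase for the methoxymethyl member, 12.8 kcal/mol, is higher than that for the methoxycarbonyl member, 9.7 kcal/mol. As to the size of the gap, the blind forecast of 3.5 kcal/mol for the gap by which the methoxycarbonyl member would lie below the other, both barriers taken in electronic energy above the separated molecules at ωB97M-V/def2-TZVP//B3LYP-D3(BJ)/def2-SVP in the gas phase, came out 0.4 kcal/mol too large, which counts as a hit. In the calculation, the barrier in electronic energy above the separated molecules at ωB97M-V/def2-TZVP//B3LYP-D3(BJ)/def2-SVP in the gas phase of the methoxycarbonyl member lies 3.1 kcal/mol below that of the methoxymethyl member. The calculation adds that the barrier in electronic energy above the separated molecules at B3LYP-D3(BJ)/def2-SVP in the gas phase for the methoxymethyl member, 7.7 kcal/mol, is higher than that for the methoxycarbonyl member, 3.2 kcal/mol.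

Now look at the two transition states. Bond orders are Wiberg bond orders in the IAO basis and charges are IAO charges, at B3LYP-D3(BJ)/def2-SVP. The transition state is early in both members, and the two members are about the same in the mean share of their change in bond order that the two forming bonds have made and the charge on C9, all at the transition state. Taking the two forming bonds of the ester member in turn, C9-C2 is further along than O4-C3 at the transition state of the methoxycarbonyl member. For how evenly the bonds change in each member, the synchronicity at the transition state of the methoxymethyl member, 0.91, is larger than that at the transition state of the methoxycarbonyl member, 0.80. Where the step ends, the reaction energy in electronic energy between the separate, relaxed molecules of the two sides at ωB97M-V/def2-TZVP//B3LYP-D3(BJ)/def2-SVP in the gas phase for the methoxycarbonyl member, -30.1 kcal/mol, is higher than that for the methoxymethyl member, -35.0 kcal/mol.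

Back at the transition state, C3 bears the varied group, and the charge on C3 at the transition state of the methoxycarbonyl member, -0.16 e, is more negative than that at the transition state of the methoxymethyl member, -0.09 e. At O4, the atom bonding to C3, the charge on O4 at the transition state of the methoxymethyl member, -0.45 e, is more negative than that at the transition state of the methoxycarbonyl member, -0.42 e. At C2, the methylene end, the charge on C2 at the transition state of the methoxymethyl member, -0.33 e, is more negative than that at the transition state of the methoxycarbonyl member, -0.29 e. Does that charge go along with the barrier here?

In this pair the lower barrier in electronic energy above the separated molecules at ωB97M-V/def2-TZVP//B3LYP-D3(BJ)/def2-SVP in the gas phase goes with the less negative charge on C2 at the transition state.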